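Three carbons form the reacting chain of `N#Cc1ccc(/[CH:4]=[CH:8]\[CH2:1][N:5]=[N+:6]=[N-:7])cc1`. C4 carries a hydrogen and a benzene ring with a cyano group at the para position, and it is joined by a double bond to C8. C8 is joined in turn to C1, a methylene end, and C1 carries the azide group through N5. N6 is the central nitrogen of that group and N7 its terminal one. The reaction as drawn is `N#Cc1ccc(/[CH:4]=[CH:8]\[CH2:1][N:5]=[N+:6]=[N-:7])cc1>>N#Cc1ccc([C@H:4]([CH:8]=[CH2:1])[N:7]=[N+:6]=[N-:5])cc1`. As drawn, from left to right, this step is a [3,3]-sigmatropic shift of an allylic azide (Winstein rearrangement). In the product `[CH2:1]=[CH:8][C@H:4]([N:7]=[N+:6]=[N-:5])c1ccc(C#N)cc1`, C4 bears four different groups: a hydrogen, the ring, a vinyl group made up of C8 and C1, and the azide group, now attached through N7. N5 has become the terminal nitrogen of that group. One bond forms and one breaks: N7-C4 forms, and N5-C1 breaks. These two bonds stand at opposite ends of the three-carbon chain, with C8 in the middle, and both run to the same azide group. Within the chain, C1-C8 rises to a double bond and C8-C4 drops to a single bond. Each nitrogen-nitrogen link of the azide group is drawn double on both sides. The ring and its cyano group take no part in the bonds that form or break.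

For the path, unless something else is named, an energy here is an electronic energy at B3LYP-D3(BJ)/def2-SVP in the gas phase, and a barrier is counted from the minimum at the reactant end of the path. Throughout, charges are IAO charges and bond orders are Wiberg bond orders in the IAO basis. The two bonds to watch are N7-C4 and N5-C1: once 27% of the stretch of the path in which the bonds change lies behind, the electronic energy at B3LYP-D3(BJ)/def2-SVP in the gas phase has come to 20.6 kcal/mol above the minimum at the reactant end of the path; N7-C4 measures 2.40 Å (bond order 0.13), N5-C1 measures 1.82 Å (0.64). Where does the transition state lie on this stretch? The transition state is reached at 50% of the stretch of the path in which the bonds change. In the calculation, the climb to it comes out as a barrier in electronic energy above the minimum at the reactant end of the path at B3LYP-D3(BJ)/def2-SVP in the gas phase that comes to 25.9 kcal/mol, set beside a barrier in electronic energy above the minimum at the reactant end of the path at ωB97M-V/def2-TZVP//B3LYP-D3(BJ)/def2-SVP in the gas phase that comes to 28.5 kcal/mol. The path runs in one stage. How far have the bond changes come at the transition state? Judged by how far the bond changes have come at the transition state, 51% on average (under 40% early, over 60% late), the transition state is central; the per cent of the stretch says where it lies on the way, which is another measure. Do N7-C4 and N5-C1 change together, or one after the other? Along the path N7-C4 lags behind N5-C1. For each bond taken singly, N5-C1 reaches half of its change at 38% of the stretch of the path in which the bonds change, and N7-C4 reaches half of its change at 61% of that stretch. Next come N7-C4 and N5-C1 once again: once 100% of the stretch of the path in which the bonds change lies behind, the electronic energy at B3LYP-D3(BJ)/def2-SVP in the gas phase has come to 10.5 kcal/mol above the minimum at the reactant end of the path; N7-C4 measures 1.54 Å (bond order 0.86), N5-C1 measures 2.75 Å (0.03). The path goes on beyond the point at 100% of that stretch: the energy there is still 7.2 kcal/mol above the minimum at the product end of the path. The step has a reaction energy in electronic energy between the minima at the two ends of the path at B3LYP-D3(BJ)/def2-SVP in the gas phase that comes to 3.3 kcal/mol.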